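What happens to the bonds, how far have they come at the transition state, and how high is the barrier in the step `C=C[N:2]=[N+:3]=[N-:1].C[C:7]#[C:8]c1ccccn1>>C=C[n:2]1[n:3][n:1][c:8](-c2ccccn2)[c:7]1C`?

On the alkyne, C7 carries a methyl group and C8 carries a pyridine ring, joined through the ring carbon next to the ring nitrogen. On the azide chain, N2 carries a vinyl group, N1 is the bare end of the chain, and N3 stands between them. The step drawn here, read from left to right, is a 1,3-dipolar cycloaddition of an azide to an alkyne. Partner A is `C=C[N:2]=[N+:3]=[N-:1]`, which bears N1, N2 and N3, and partner B is `C[C:7]#[C:8]c1ccccn1`, which bears C7 and C8. Two bonds have to form, N2-C7 and N1-C8, and the product holds a five-membered ring of N1, N2, N3, C7 and C8. No bond is drawn as breaking.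

The forecaster reasoned that neither partner was strongly polarized and that the internal alkyne would offer two substituted ends. The vinyl group on N2 should give the azide some activation and the pyridine ring should help slightly at C8. The methyl group on C7 and the vinyl group on N2 would meet at the same end of the forming ring at some cost. These effects were expected to set the barrier above the complex of the two partners. N1 was thought to be the least encumbered end of the azide and was mistaken for the more nucleophilic end, which in an azide is the substituted nitrogen, here N2. C8 was taken to be the more accessible alkyne carbon electronically, given its conjugation with the pyridine ring, but this was probably a mistake, since that conjugation tends to make the far carbon, C7, the more electrophilic one. The forecaster therefore expected N1-C8 to be further developed and shorter at the transition state. The forecaster reasoned that N2-C7 would stay longer since it joined the two substituted atoms.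

The optimised saddle point has N2-C7 at 2.29 Å and N1-C8 at 2.20 Å at the transition state. In the finished ring the calculation has N2-C7 at 1.37 Å at the product end of the path and N1-C8 at 1.37 Å. On the methyl-bearing end, the blind forecast of 2.30 Å for N2-C7 at the transition state came out 0.01 Å too long, which counts as a hit. The forecast of 2.15 Å for N1-C8 came out 0.05 Å too short, which counts as a hit.

The charges are IAO charges and the bond orders are of Wiberg's kind, in the IAO basis, at B3LYP-D3(BJ)/def2-SVP. In these terms, the two forming bonds have made 20% of their change in bond order on average at the transition state. The transition state is early. Between the two forming bonds, the blind forecast that N1-C8 would be further along than N2-C7 at the transition state does not hold: N1-C8 and N2-C7 are about equally far along at the transition state. Along the path the bonds change in one stage.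

Which partner gives electrons? The gap from the HOMO of partner A to the LUMO of partner B at B3LYP-D3(BJ)/def2-SVP, 5.4 eV, and the gap from the HOMO of partner B to the LUMO of partner A at B3LYP-D3(BJ)/def2-SVP, 5.4 eV, are about the same. Partner B has given up 0.05 e of charge at the transition state, and partner A has taken up 0.05 e of charge at the transition state.

How high is the climb? Unless something else is named, an energy here is an electronic energy at ωB97M-V/def2-TZVP on geometries from B3LYP-D3(BJ)/def2-SVP in the gas phase and a barrier is counted from the complex of the two partners. The calculation gives a barrier that comes to 25.6 kcal/mol in electronic energy above the complex of the two partners at ωB97M-V/def2-TZVP//B3LYP-D3(BJ)/def2-SVP in the gas phase. The blind forecast of 25.0 kcal/mol for the barrier in electronic energy above the complex of the two partners at ωB97M-V/def2-TZVP//B3LYP-D3(BJ)/def2-SVP in the gas phase came out 0.6 kcal/mol too low, which counts as a hit. The ring closes with a -71.5 kcal/mol reaction energy in electronic energy between the minima at the two ends of the path at ωB97M-V/def2-TZVP//B3LYP-D3(BJ)/def2-SVP in the gas phase.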